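Which bonds change in the step `C=[C:7](/[CH:3]=[CH:6]\C)[NH:1]N>>C=[C:7]1[CH-:3][C@@H:6](C)[N@H+:1]1N`, and what does its barrier come to in two kinds of calculation? What changes in this step is this: a carbon-nitrogen bond forms and a carbon-carbon double bond becomes a single bond; the class of this step holds steps that start from one molecule, taken from a public data set and computed anew, that share one pattern of such changes with it. In the steps of one class the same bonds change and the same ones share an atom; the members have at most 10 non-hydrogen atoms.

C7 carries a terminal methylene group and N1, and it is joined to C3. N1 carries one hydrogen and an amino group, so the reactant is a hydrazine whose inner nitrogen stands on a diene. C3 carries one hydrogen and is doubly bonded to C6, which carries one hydrogen and a methyl group. The reactant is neutral, with no formal charge on any atom. N1 and C6 stand at the two ends of the chain N1, C7, C3, C6, and each of these two atoms carries one substituent beyond hydrogen: the amino group on N1, the methyl group on C6. Between these two ends the new N1-C6 bond forms, and C3-C6 drops to a single bond. What is new in the product is a four-membered ring of N1, C7, C3 and C6. N1 now bears a formal positive charge and C3 a formal negative charge, and N1 and C6 are both drawn as stereocentres.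

Counted from the minimum at the reactant end of the path: electronic energies, gas phase, geometries from B3LYP-D3(BJ)/def2-SVP throughout. From B3LYP-D3(BJ)/def2-SVP to ωB97M-V/def2-TZVP this step's barrier goes from 66.8 kcal/mol to 66.1 kcal/mol: by -0.7 kcal/mol. The 96 steps of its class computed alike show -0.5 kcal/mol in the median for that change, eight of ten between -3.4 kcal/mol and +2.8 kcal/mol: this step lies inside that span. The class's median move is small, -0.5 kcal/mol, so it is the allowance that counts; for a next step of this class computed alike, add the class's median to its barrier at B3LYP-D3(BJ)/def2-SVP and allow 3.3 kcal/mol either way for the barrier at ωB97M-V/def2-TZVP: of the steps counted, eight of ten or more bear that out. With nothing added this step's barriers at B3LYP-D3(BJ)/def2-SVP and at ωB97M-V/def2-TZVP lie 0.7 kcal/mol apart; the sum with the median, 66.3 kcal/mol, is 0.2 kcal/mol off, within the allowance. This step belongs to the 96 steps counted.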